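A: Both sides of this step carry the same bonds: the pyrazole ring with its tert-butyl and benzyl groups, the amide link, and the naphthalene ring system with its aminomethyl arm.

B: Show it.

A: `c1cccc(Cn2nc([cH:4][c:3]2[C:2](=[O:1])[NH:8][c:7]2[cH:5]cc(c3c2cccc3)CN)C(C)(C)C)c1`

A: The moving part is C2-N8, between the carbonyl carbon and the amide nitrogen. What happens here is a rotation around the bond from carbon to nitrogen in an N-aryl amide.

B: How were the numbers obtained?

A: The origin of energies and geometries is OrbMol v2, a neural network potential.

B: Now the blind forecast, from the drawing alone.

A: The forecaster read C2-N8 as an amide bond with partial double-bond character, whose turning broke the overlap between the nitrogen lone pair and the carbonyl. The start looked like the less favoured arrangement of a secondary amide, with the naphthyl group crowding the pyrazole ring and the carbonyl oxygen mistakenly taken to repel the nitrogen-hydrogen dipole (it in fact attracts the nearby hydrogen end), though face-to-face dispersion between the rings softened that penalty. The end seemed the normal arrangement, with the rings apart and, on that mistaken view, the dipoles better aligned, and the step was judged to run downhill. The barrier was judged modest for an amide, as the lone pair was partly shared with the aryl ring and the carbonyl with the pyrazole, leaving less resonance to lose on twisting. Starting above the end shortened the climb further. At the saddle the forecaster pictured the lone pair perpendicular to the carbonyl system and the nitrogen pyramidalising, with the axis stretching toward a single bond.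

B: What did the calculation find for the geometry?

A: At the outset H8 stands on the side of O1, and at the finish C7 does. The dihedral angle O1-C2-N8-H8 moves from about 5° at the outset to 73° at the top and to about 170° at the finish. At the top the dihedral angle O1-C2-N8-C7 comes to -59°; it is about -165° at the outset and about 10° at the finish. At the top H8 and C7 straddle the carbonyl plane and lean toward O1. C2-N8 is 1.37 Å at the outset, 1.44 Å at the top and 1.37 Å at the finish. C2-O1 goes from 1.22 Å through 1.21 Å at the top to 1.22 Å. At the top the angle sum at N8 comes to about 340°; it is 359° at the outset and 358° at the finish.

B: Do the neighbouring bonds stay put?

A: C3-C2 turns as well on the way. The departure from flat about C3-C2 is about 25° at the outset, about 10° at the top and about 45° at the finish. The group joined through N8-C7 turns as well. The tilt about N8-C7, counted from flat, reads about 25° at the top, against about 60° at the outset and about 45° at the finish.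

B: Is that the only route for the turn?

A: Only one of the two ways over the top was computed.

B: What did the calculation learn from?

A: The potential was built to copy ωB97M-V/def2-TZVPD.

B: And the energies?

A: Counting starts at the starting minimum, in gas-phase electronic energy. The step demands a climb of 12.5 kcal/mol to the saddle point. The barrier rests on one initial conformer. The step ends 2.9 kcal/mol below its start. The finish then faces a barrier of 15.4 kcal/mol for the way back.

B: How did the forecast fare?

A: The forecast of 14.0 kcal/mol for the barrier ended up 1.5 kcal/mol too high. For the end minus the start the guess was -4.0 kcal/mol, 1.1 kcal/mol too low. For the axis at the saddle point the forecast stood at 1.43 Å, 0.01 Å too short.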